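The question is how high the barrier of the step below stands at several levels of theory on the same geometries, and what shift each level brings against the geometry's own level.

In `C[N-:5][N+:9]#[C:2]C(=O)OC`, C2 carries the methyl ester group and is bonded to N9, which bears the formal positive charge, while N5, with the formal negative charge and a methyl group, stands at the other end of the chain. In `C[C:6]#[C:8]C(F)(F)F`, C6 carries a methyl group and C8 a trifluoromethyl group. The step as drawn is `COC(=O)[C:2]#[N+:9][N-:5]C.C[C:6]#[C:8]C(F)(F)F>>COC(=O)[c:2]1[n:9][n:5](C)[c:6](C)[c:8]1C(F)(F)F`. As drawn, from left to right, this step is a 1,3-dipolar cycloaddition of a nitrile imine to an alkyne. Two new bonds form, C2-C8 and N5-C6, and the product `COC(=O)c1nn(C)c(C)c1C(F)(F)F` contains a ring of five atoms. At the saddle point, the reacting atoms form a ring of five atoms.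

The saddle point and the minima on both sides were optimised at B3LYP-D3(BJ)/def2-SVP, and every other level is a single point on those geometries. How high is the barrier at the geometry's own level, and what does each single point give? The level is B3LYP-D3(BJ)/def2-SVP in the gas phase, the energies are given in electronic energy and a barrier is counted from the separated molecules, unless something else is named. The geometry's own level has a barrier of 2.4 kcal/mol above the separated molecules, in electronic energy at B3LYP-D3(BJ)/def2-SVP in the gas phase.

A single point with the dispersion term removed yields a barrier of 10.2 kcal/mol above the separated molecules, in electronic energy at B3LYP/def2-SVP//B3LYP-D3(BJ)/def2-SVP in the gas phase. Keeping the dispersion term and changing the basis set yields a barrier of 6.6 kcal/mol above the separated molecules, in electronic energy at B3LYP-D3(BJ)/def2-TZVP//B3LYP-D3(BJ)/def2-SVP in the gas phase. The third single point, with another functional on that basis set, has a barrier of 8.7 kcal/mol above the separated molecules, in electronic energy at M06-2X/def2-TZVP//B3LYP-D3(BJ)/def2-SVP in the gas phase. The fourth, with a further functional on that basis set, has a barrier of 6.3 kcal/mol above the separated molecules, in electronic energy at PBE0-D3(BJ)/def2-TZVP//B3LYP-D3(BJ)/def2-SVP in the gas phase.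

What of the reaction energies? The geometry's own level carries a reaction energy that comes to -114.5 kcal/mol between the separate, relaxed molecules of the two sides, in electronic energy at B3LYP-D3(BJ)/def2-SVP in the gas phase. The single point with the dispersion term removed carries a reaction energy that comes to -106.0 kcal/mol between the separate, relaxed molecules of the two sides, in electronic energy at B3LYP/def2-SVP//B3LYP-D3(BJ)/def2-SVP in the gas phase, and the one with the changed basis set carries a reaction energy that comes to -104.3 kcal/mol between the separate, relaxed molecules of the two sides, in electronic energy at B3LYP-D3(BJ)/def2-TZVP//B3LYP-D3(BJ)/def2-SVP in the gas phase. The third single point brings a reaction energy that comes to -112.9 kcal/mol between the separate, relaxed molecules of the two sides, in electronic energy at M06-2X/def2-TZVP//B3LYP-D3(BJ)/def2-SVP in the gas phase. The fourth brings a reaction energy that comes to -116.3 kcal/mol between the separate, relaxed molecules of the two sides, in electronic energy at PBE0-D3(BJ)/def2-TZVP//B3LYP-D3(BJ)/def2-SVP in the gas phase.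

Now for the differences in the barrier, beginning with the dispersion term. At B3LYP-D3(BJ)/def2-SVP, in electronic energy, the D3(BJ) dispersion term lowers the barrier, counted from the separated molecules, by 7.8 kcal/mol. For the changed basis set, set against B3LYP-D3(BJ)/def2-SVP, B3LYP-D3(BJ)/def2-TZVP//B3LYP-D3(BJ)/def2-SVP raises the barrier, counted from the separated molecules, by 4.2 kcal/mol; both barriers are in electronic energy in the gas phase. For the third single point, set against B3LYP-D3(BJ)/def2-SVP, M06-2X/def2-TZVP//B3LYP-D3(BJ)/def2-SVP raises the barrier, counted from the separated molecules, by 6.3 kcal/mol; both barriers are in electronic energy in the gas phase. For the fourth, set against B3LYP-D3(BJ)/def2-SVP, PBE0-D3(BJ)/def2-TZVP//B3LYP-D3(BJ)/def2-SVP raises the barrier, counted from the separated molecules, by 3.9 kcal/mol; both barriers are in electronic energy in the gas phase.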